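`O[C:5](O)=[O:9].C=[C:7]=[C:6]=O`

In carbonic acid, C5 carries two hydroxyl groups and a double bond to O9; in methyleneketene, a chain of three carbons capped by an oxygen, C7 stands between a methylene end and C6, and C6 carries the carbonyl oxygen: `O[C:5](O)=[O:9].C=[C:7]=[C:6]=O>>C=[C:7]1[C:6](=O)[O:9][C:5]1(O)O`. In this step, as in every member of its class, a carbon-carbon bond forms, a carbon-oxygen bond forms, a carbon-carbon double bond becomes a single bond and a carbon-oxygen double bond becomes a single bond; the members are steps that start from two molecules, all from a public data set and recomputed here. For the class it counts which bonds change and which of them share an atom, nothing else in the molecules; no member has more than 10 non-hydrogen atoms. C5 is the sole carbon of the acid, bonded to three oxygens, and C7 is the middle carbon of the cumulated chain, with a double bond on either side. C6 is bonded by double bonds to C7 and to its carbonyl oxygen. None of the four reacting atoms carries a hydrogen as drawn. Two bonds form: C5-C7 joins the carbon of the acid to C7, and O9-C6 joins the doubly bonded oxygen of the acid to C6. C6-C7 drops to a single bond, and C5-O9 drops to a single bond. The product holds a four-membered ring, closed by the new bonds C5-C7 and O9-C6. In it C5 bears two hydroxyl groups beside O9 and C7, C6 is a carbonyl carbon between O9 and C7, and C7 bears the methylene end outside the ring. The two barriers are taken from the separated molecules; one level serves throughout, B3LYP-D3(BJ)/def2-SVP in the gas phase, for geometries and harmonic frequencies too; in this class two molecules meet at the saddle point. At absolute zero the vibrations still hold energy, the zero-point energy; its change up to the saddle point corrects the electronic barrier. This step has an electronic barrier of 26.0 kcal/mol; with zero-point energy it stands at 26.2 kcal/mol: a correction of +0.2 kcal/mol. 181 steps counted for the class: a median correction of +1.0 kcal/mol, four in five between +0.1 kcal/mol and +2.0 kcal/mol; this step's correction lies inside that range. The rule to carry over: electronic barrier plus 1.0 kcal/mol gives the barrier with zero-point energy, within 1.0 kcal/mol for at least four in five counted steps. Applied here the rule yields 27.0 kcal/mol, the calculation 26.2 kcal/mol; that leaves 0.8 kcal/mol, which is inside the margin.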